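`[Cl-:7].CCC[CH2:1][N+:8](C)(C)C`

In this case one bond has to be made and one has to be broken: Cl7-C1 forms and C1-N8 breaks, in the reaction `[Cl-:7].CCC[CH2:1][N+:8](C)(C)C>>CCC[CH2:1][Cl:7].C[N:8](C)C`. As drawn, from left to right, this step is a bimolecular nucleophilic substitution at an onium salt by an anion. The left side holds two ions. The anion is the chloride `[Cl-]`, a lone atom with one negative charge and no bonds of its own. The cation is `CCC[CH2:1][N+:8](C)(C)C`: N8 bears the formal positive charge and four carbon substituents, three methyl groups and a butyl chain, and the chain is attached through its methylene end, C1.

The right side holds two neutral molecules. C1, at the head of the same butyl chain, carries the chlorine in `CCC[CH2:1][Cl:7]`, and N8 keeps its three methyl groups in `C[N:8](C)C`, a neutral amine with three carbon substituents. No other bond in the drawn structures changes: the methyl groups stay on N8 and the rest of the chain stays on C1. Minus one on Cl7 and plus one on N8 on the left stand against zero on every species on the right. C1 is the one atom common to both changing bonds.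

Two conventions apply to all that comes. Throughout, the level is B3LYP-D3(BJ)/ma-def2-SVP (with p functions on hydrogen) in a conductor-like polarizable continuum model of acetonitrile, the energies are given in electronic energy and a barrier is counted from the complex of the two partners, unless something else is named; the geometries were optimised in that medium too. For the bonds, the bond orders are of Wiberg's kind, in the IAO basis and the charges are IAO charges. The path has a single stage.

Along this path the atom to watch is C1, with its two changing bonds to Cl7 and to N8. 27% into the stretch of the path in which the bonds change, the electronic energy at B3LYP-D3(BJ)/ma-def2-SVP (with p functions on hydrogen) in a conductor-like polarizable continuum model of acetonitrile stands at 24.5 kcal/mol above the complex of the two partners; Cl7-C1 is 2.66 Å long (bond order 0.13), C1-N8 is 1.95 Å long (0.64).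

Where does the transition state lie on this path? The transition state is reached at 63% of the stretch of the path in which the bonds change. The bonds to C1 are again the ones to look at. 63% into the stretch of the path in which the bonds change, the electronic energy at B3LYP-D3(BJ)/ma-def2-SVP (with p functions on hydrogen) in a conductor-like polarizable continuum model of acetonitrile stands at 34.7 kcal/mol above the complex of the two partners; Cl7-C1 is 2.30 Å long (bond order 0.50), C1-N8 is 2.34 Å long (0.26). At 63% of that stretch the path is not yet at its end: the energy there lies 9.9 kcal/mol above the minimum at the product end of the path. The calculation finds a 24.8 kcal/mol reaction energy at B3LYP-D3(BJ)/ma-def2-SVP (with p functions on hydrogen) in a conductor-like polarizable continuum model of acetonitrile, in electronic energy, between the minima at the two ends of the path.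

How far have the two bonds changed at the transition state, taken as a pair? The two forming and breaking bonds have made 63% of their change in bond order at the transition state, on average: by that measure (under 40% early, over 60% late) it is late; where it lies on the way, in per cent of the stretch, is another measure.

And how high is the barrier that this step has to pass? The climb comes out as a 34.7 kcal/mol barrier at B3LYP-D3(BJ)/ma-def2-SVP (with p functions on hydrogen) in a conductor-like polarizable continuum model of acetonitrile, in electronic energy, above the complex of the two partners, with a 35.8 kcal/mol barrier at ωB97M-V/def2-TZVP//B3LYP-D3(BJ)/ma-def2-SVP (with p functions on hydrogen) in a conductor-like polarizable continuum model of acetonitrile, in electronic energy, above the complex of the two partners beside it.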